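In `CC[C:8]#[N+:3][O-:5].COC[C:6]#[CH:4]>>CC[c:8]1[n:3][o:5][cH:4][c:6]1COC` two bonds have to be made, C8-C6 and O5-C4, and no bond is drawn as broken outright. Every pair of atoms joined in the reactants stays joined in the product. C8-N3 and C6-C4 are triple bonds on the left of the arrow and bonds of the new ring on the right. Read along the ring of the product, the atoms run C8, N3, O5, C4, C6, and C6 closes back onto C8, so the product holds a five-membered ring. C8, N3 and O5 belong to the one molecule on the left of the arrow, C6 and C4 to the other. The ethyl group stays on C8, the methoxymethyl group stays on C6, and the hydrogen of the alkyne end stays on C4. The step drawn here, read from left to right, is a 1,3-dipolar cycloaddition of a nitrile oxide to an alkyne.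

At the saddle point the reacting atoms form a ring of five atoms. That saddle point and the minima on both sides were optimised at B3LYP-D3(BJ)/def2-SVP, the geometry's own level. Four other levels enter as single points on those structures, with the geometries left as they are. A barrier for this step is therefore always a barrier at some level. The discussion stays with this one saddle point and gives no verdict on the levels. Two questions are open. How far does the barrier differ from level to level on the same structures? And what does each level give for the reaction energy? The level here is B3LYP-D3(BJ)/def2-SVP in the gas phase and the kind of energy electronic energy, save where another is named; a barrier is measured from the separated molecules.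

The shifts come before the barriers, taken one functional after another and one basis set after another. With B3LYP-D3(BJ)/def2-SVP as the reference, B3LYP/def2-SVP//B3LYP-D3(BJ)/def2-SVP gives a barrier, counted from the separated molecules, that is 6.6 kcal/mol higher, in electronic energy in the gas phase. Next, with B3LYP-D3(BJ)/def2-SVP as the reference, B3LYP-D3(BJ)/def2-TZVP//B3LYP-D3(BJ)/def2-SVP gives a barrier, counted from the separated molecules, that is 3.8 kcal/mol higher, in electronic energy in the gas phase. Then, with B3LYP-D3(BJ)/def2-SVP as the reference, PBE0-D3(BJ)/def2-SVP//B3LYP-D3(BJ)/def2-SVP moves the barrier, counted from the separated molecules, by no more than 0.3 kcal/mol, which counts as about the same, in electronic energy in the gas phase. Finally, with B3LYP-D3(BJ)/def2-SVP as the reference, PBE0-D3(BJ)/def2-TZVP//B3LYP-D3(BJ)/def2-SVP gives a barrier, counted from the separated molecules, that is 3.5 kcal/mol higher, in electronic energy in the gas phase.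

Now the barriers themselves, in the same order of levels. The calculation starts from an 8.4 kcal/mol barrier in electronic energy above the separated molecules at B3LYP-D3(BJ)/def2-SVP in the gas phase. The first of the other levels gives a 15.0 kcal/mol barrier in electronic energy above the separated molecules at B3LYP/def2-SVP//B3LYP-D3(BJ)/def2-SVP in the gas phase. Next stands a 12.2 kcal/mol barrier in electronic energy above the separated molecules at B3LYP-D3(BJ)/def2-TZVP//B3LYP-D3(BJ)/def2-SVP in the gas phase. Then comes an 8.7 kcal/mol barrier in electronic energy above the separated molecules at PBE0-D3(BJ)/def2-SVP//B3LYP-D3(BJ)/def2-SVP in the gas phase. The series closes with an 11.9 kcal/mol barrier in electronic energy above the separated molecules at PBE0-D3(BJ)/def2-TZVP//B3LYP-D3(BJ)/def2-SVP in the gas phase.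

What does the product side come to, level by level? The calculation opens this second series with a -83.1 kcal/mol reaction energy in electronic energy between the separate, relaxed molecules of the two sides at B3LYP-D3(BJ)/def2-SVP in the gas phase. It goes on with a -76.1 kcal/mol reaction energy in electronic energy between the separate, relaxed molecules of the two sides at B3LYP/def2-SVP//B3LYP-D3(BJ)/def2-SVP in the gas phase. Next is a -76.2 kcal/mol reaction energy in electronic energy between the separate, relaxed molecules of the two sides at B3LYP-D3(BJ)/def2-TZVP//B3LYP-D3(BJ)/def2-SVP in the gas phase. Then stands a -90.6 kcal/mol reaction energy in electronic energy between the separate, relaxed molecules of the two sides at PBE0-D3(BJ)/def2-SVP//B3LYP-D3(BJ)/def2-SVP in the gas phase. The series ends on a -85.4 kcal/mol reaction energy in electronic energy between the separate, relaxed molecules of the two sides at PBE0-D3(BJ)/def2-TZVP//B3LYP-D3(BJ)/def2-SVP in the gas phase.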